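In `CO[CH:3]=[CH2:9].Clc1ccc([C:4](=[O:6])[O:10][OH:1])cc1>>CO[C@H:3]1[CH2:9][O:1]1.Clc1ccc([C:4]([OH:6])=[O:10])cc1`, a methoxy group sits on C3 of the carbon-carbon double bond, and C9 at the other end of that bond is a methylene end carrying two hydrogens. On the other partner, O1 stands at the end of a chain of two oxygens: it bears H1 and is joined to O10, and O10 is joined to C4. That carbon also carries the doubly bound O6 and a benzene ring with a chlorine atom on the opposite ring position. Comparing the two sides, O1 parts from O10 and from H1 and ends up bonded to both alkene carbons, so C9-O1 and C3-O1 form and a three-membered ring closes over C3, C9 and O1. O1-O10 breaks, O1-H1 breaks and H1-O6 forms. C9-C3 drops to a single bond. On the acid side, O10-C4 rises to a double bond and C4-O6 drops to a single bond. As drawn, from left to right, this step is an epoxidation of an alkene by a peracid (the Prilezhaev reaction).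

The saddle point of this step and the minima on both sides were optimised at B3LYP-D3(BJ)/def2-SVP, and every other level named below is a single point on those geometries. How high is the barrier at the level of the geometries, what is the reaction energy there, and how far do both numbers differ at each of the other levels? What follows is electronic energy at B3LYP-D3(BJ)/def2-SVP in the gas phase wherever nothing else is named, with each barrier counted from the separated molecules. For the saddle point, the calculation gives a barrier of 8.3 kcal/mol at B3LYP-D3(BJ)/def2-SVP in the gas phase, in electronic energy, above the separated molecules. The step from left to right comes to a reaction energy of -47.7 kcal/mol at B3LYP-D3(BJ)/def2-SVP in the gas phase, in electronic energy, between the separate, relaxed molecules of the two sides.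

Three single-point levels come next, taken in turn: M06-2X/def2-TZVP, ωB97M-V/def2-TZVP and ωB97X-D/def2-TZVP. The saddle point now carries a barrier of 23.6 kcal/mol at M06-2X/def2-TZVP//B3LYP-D3(BJ)/def2-SVP in the gas phase, in electronic energy, above the separated molecules. The step itself comes out with a reaction energy of -53.0 kcal/mol at M06-2X/def2-TZVP//B3LYP-D3(BJ)/def2-SVP in the gas phase, in electronic energy, between the separate, relaxed molecules of the two sides. Going from B3LYP-D3(BJ)/def2-SVP to M06-2X/def2-TZVP//B3LYP-D3(BJ)/def2-SVP, in electronic energy in the gas phase, raises the barrier, counted from the separated molecules, by 15.3 kcal/mol.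

The second of the three assigns the saddle point a barrier of 20.0 kcal/mol at ωB97M-V/def2-TZVP//B3LYP-D3(BJ)/def2-SVP in the gas phase, in electronic energy, above the separated molecules. Beside it stands a reaction energy of -50.0 kcal/mol at ωB97M-V/def2-TZVP//B3LYP-D3(BJ)/def2-SVP in the gas phase, in electronic energy, between the separate, relaxed molecules of the two sides. Going from B3LYP-D3(BJ)/def2-SVP to ωB97M-V/def2-TZVP//B3LYP-D3(BJ)/def2-SVP, in electronic energy in the gas phase, raises the barrier, counted from the separated molecules, by 11.7 kcal/mol.

The third single point yields a barrier of 19.3 kcal/mol at ωB97X-D/def2-TZVP//B3LYP-D3(BJ)/def2-SVP in the gas phase, in electronic energy, above the separated molecules. For the two sides of the step it has a reaction energy of -50.9 kcal/mol at ωB97X-D/def2-TZVP//B3LYP-D3(BJ)/def2-SVP in the gas phase, in electronic energy, between the separate, relaxed molecules of the two sides. Going from B3LYP-D3(BJ)/def2-SVP to ωB97X-D/def2-TZVP//B3LYP-D3(BJ)/def2-SVP, in electronic energy in the gas phase, raises the barrier, counted from the separated molecules, by 11.0 kcal/mol.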